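I start where the forecaster started, with nothing but the two drawn molecules. To the forecaster this was a cycloaddition of a diene carrying a methoxy group with an alkene carrying an amide group. The forecaster reasoned that the methoxy group should push the diene's filled orbital up and that the amide group should pull the alkene's empty orbital down. It reasoned that the alkene's unsubstituted end would carry the larger share of that empty orbital. The forecaster concluded that the bond to this end should be the more developed one at the saddle point and that the bond to the amide-bearing carbon would trail. For the barrier the forecaster thought of a normal pairing of a mildly helped diene with an amide-helped alkene, and it expected the correction for attraction between the partners to help somewhat. The forecaster argued that both new bonds should still be long against ordinary single bonds, and it expected an early transition state for that reason.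

Now I name things properly. In the calculation's terms, partner A is `[CH2:6]=[CH:3][C:5](=[CH2:4])OC`, which bears C3, C4, C5 and C6, and partner B is `[CH2:7]=[CH:1]C(N)=O`, which bears C1 and C7. The whole change reads `CO[C:5]([CH:3]=[CH2:6])=[CH2:4].NC(=O)[CH:1]=[CH2:7]>>CO[C:5]1=[CH:3][CH2:6][C@H:1](C(N)=O)[CH2:7][CH2:4]1`. I read the drawing. C5 bears the methoxy group. C1 bears the amide group. C7 is a plain methylene end. C6-C1 forms and C4-C7 forms, so a ring closes. The product ring as drawn has six atoms. At the saddle point the reacting atoms make a ring of six, endo, with the diene s-cis.

I commit to geometry before energy. I take the bond at the amide-bearing carbon. The optimised saddle point has C6-C1 at 2.58 Å at the transition state. For this distance, the forecast of 2.45 Å for C6-C1 was 0.13 Å too short, which counts as a hit. I move to the other new bond. There I find C4-C7 at 2.08 Å. The forecast of 2.15 Å for C4-C7 was 0.07 Å too long, which counts as a hit.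

Next I ask which way the electrons go. I need orbital gaps for that. The frontier energies say that the gap from the HOMO of partner A to the LUMO of partner B at B3LYP-D3(BJ)/def2-SVP, 5.2 eV, is smaller than the gap from the HOMO of partner B to the LUMO of partner A at B3LYP-D3(BJ)/def2-SVP, 6.1 eV. I follow that pairing and turn to charge. One convention has to be set down: bond orders are Wiberg bond orders in the IAO basis and charges are IAO charges, at B3LYP-D3(BJ)/def2-SVP. At the saddle point partner A has given up 0.16 e of charge at the transition state.

Now, how much of each bond is there? In bond order, C6-C1 has covered 21% of the way to its product bond order at the transition state, and C4-C7 has covered 45% of the way to its product bond order. I also want one figure for the pair: the two forming bonds have made 33% of their change in bond order on average. On where the saddle point sits along the path, the blind forecast that the transition state would be early holds: the saddle point is early.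

What does it cost to reach that geometry? Energies need their own convention: unless something else is named, an energy here is an electronic energy at B3LYP-D3(BJ)/def2-TZVP on geometries from B3LYP-D3(BJ)/def2-SVP in the gas phase, and a barrier is counted from the separated molecules. I split the climb into bending and binding. For the bending, the electronic distortion energy of partner B at B3LYP-D3(BJ)/def2-SVP in the gas phase, 9.5 kcal/mol, is smaller than that of partner A, 20.5 kcal/mol. For the binding, the distorted partners share an electronic interaction energy of -20.9 kcal/mol between the two distorted partners at the transition state at B3LYP-D3(BJ)/def2-SVP in the gas phase.

I check how the height depends on the method used. With the small basis set I get a barrier of 9.2 kcal/mol in electronic energy above the separated molecules at B3LYP-D3(BJ)/def2-SVP in the gas phase. A second functional yields a barrier of 17.7 kcal/mol in electronic energy above the separated molecules at ωB97X-D/def2-TZVP//B3LYP-D3(BJ)/def2-SVP in the gas phase. I keep the reference value for the end. It is a barrier of 13.6 kcal/mol in electronic energy above the separated molecules at B3LYP-D3(BJ)/def2-TZVP//B3LYP-D3(BJ)/def2-SVP in the gas phase. Against that value, the blind forecast of 18.0 kcal/mol for the barrier in electronic energy above the separated molecules at B3LYP-D3(BJ)/def2-TZVP//B3LYP-D3(BJ)/def2-SVP in the gas phase was 4.4 kcal/mol too high.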